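`COC(=O)C[c:7]1[n:6][s:9][c:8](=O)[o:4]1>>COC(=O)C[C:7]#[N+:6][S-:9].O=[C:8]=[O:4]`

`O=[c:8]1[o:4][c:7](-c2ccc(Cl)cc2)[n:6][s:9]1>>O=[C:8]=[O:4].Clc1ccc([C:7]#[N+:6][S-:9])cc1`

One class holds both reactions shown: taken from left to right as drawn, either one is a loss of carbon dioxide from a 1,3,4-oxathiazol-2-one to a nitrile sulfide.

In the (methoxycarbonyl)methyl member and the 4-chlorophenyl member alike, the left-hand side is one molecule built on a five-membered ring of one sulfur, one nitrogen, one oxygen and two carbons. The ring runs C7, N6, S9, C8, O4 and back to C7, and C8 carries an exocyclic oxygen. The right-hand side of each member holds two molecules: carbon dioxide, made up of C8, O4 and the exocyclic oxygen, and a nitrile sulfide, the open chain C7, N6, S9, with a positive formal charge on N6 and a negative one on S9. Two ring bonds are gone on the right-hand side: C7-O4 and S9-C8. There, C7-N6 is drawn as a triple bond and C8-O4 as a double bond; no bond joins atoms that were unbonded on the left-hand side. The one changed group stands on C7, an atom whose bonds change, on both sides of each reaction. In the (methoxycarbonyl)methyl member a methylene carbon is bonded to C7, and that carbon carries the ester group. In the 4-chlorophenyl member a benzene ring carbon is bonded to C7, and the chlorine stands para to it.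

Reaction energies are ranked with their signs, the more negative being the lower, and not ranked at 1.0 kcal/mol or less apart; in the solvent model no structure is relaxed again: reactants and products stand as optimised in the gas phase; the four reaction energies are electronic energies, computed at B3LYP-D3(BJ)/def2-SVP; right-hand side less left-hand side, taken between the separate, relaxed molecules of the two sides: that is either member's reaction energy.

The reaction energies in the gas phase are 16.6 kcal/mol (the (methoxycarbonyl)methyl member) and 14.8 kcal/mol (the 4-chlorophenyl member): a difference of 1.8 kcal/mol, and the 4-chlorophenyl member lies lower.

In a conductor-like polarizable continuum model of acetonitrile, 13.4 kcal/mol is computed as the reaction energy of the (methoxycarbonyl)methyl member, 12.4 kcal/mol as that of the 4-chlorophenyl member; with a difference of 1.0 kcal/mol no lower member is named.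

Run the 4-chlorophenyl member's reaction forwards and the (methoxycarbonyl)methyl member's backwards, on paper: the energy of that exchange is the 4-chlorophenyl member's reaction energy less the (methoxycarbonyl)methyl member's.

The step from the gas phase to the conductor-like model of acetonitrile changes the reaction energy of the (methoxycarbonyl)methyl member by -3.2 kcal/mol and that of the 4-chlorophenyl member by -2.4 kcal/mol; the difference reads -1.8 kcal/mol in the gas phase and -1.0 kcal/mol in the conductor-like model of acetonitrile and so changes by 0.8 kcal/mol.

For 189 counted pairs from 157 reactions of the class, by size, reaction energies shift by 2.4 kcal/mol in the median and differences change by 0.3 kcal/mol; eight in ten differences change by no more than 0.8 kcal/mol; 50 pairs can be ranked in the gas phase, and in the conductor-like model of acetonitrile the ranking is unchanged in 33, reversed in none and lost, as too close, in 17; this pair is one of the pairs counted for the class.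

On a further pair from this class, the difference in the gas phase is kept as the estimate in the conductor-like model of acetonitrile, with 0.8 kcal/mol either way covering eight cases out of ten; of the 50 ranked pairs the ranking survives in 33; a difference changes by 0.3 kcal/mol in the median, a reaction energy on its own shifts by 2.4 kcal/mol: at least twice as much; what is measured is the change of medium, not the error of the continuum model.

This pair: a change of 0.8 kcal/mol in the difference, within the 0.8 kcal/mol that covers eight pairs in ten; the ranking that can be given in the gas phase, with the 4-chlorophenyl member lower, is too close to call in the conductor-like model of acetonitrile.

How often such an estimate holds was counted on some computed cases of the class; for further cases it may hold less often.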